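Take `[H]/[N:6]=[C:2](\C)C[CH:1](O)[CH:4](C)[NH2:3]>>C[C:2]1([NH2:6])C[CH:1]1O.[H]/[N:3]=[CH:4]\C`: the bonds C1-C2 and N6-H3 have to form, and the bonds C1-C4 and N3-H3 have to break. What is called its class here: steps of two public data sets, computed anew, whose bonds form, break and change in order between the same elements and in the same pattern as this one's. What are you looking at on the left? You have one open chain, with an imine at one end and a primary amine at the other. C2 is the imine carbon: it bears a methyl group and is double-bonded to N6, and N6 carries a single hydrogen. A methylene carbon links C2 to C1, and C1 bears a hydroxyl group and one hydrogen. C1 is also bonded to C4, which bears a methyl group, one hydrogen and the amino nitrogen N3. N3 carries two hydrogens, and H3 is one of them. What happens to that hydrogen? H3 passes from N3 to N6. Which bonds change their order as drawn? C2-N6 drops to a single bond, and C4-N3 rises to a double bond. How many atoms take part in the reacting ring? At the saddle point the reacting atoms form a ring of six atoms: C1, C2, N6, H3, N3, C4 and back to C1. And what do you get on the right? You get two molecules. One is a cyclopropanol: the new C1-C2 bond closes a three-membered ring of C1, C2 and the methylene carbon, C2 now bears its methyl group and an amino group, and C1 keeps its hydroxyl group. The other is ethanimine, in which N3 carries one hydrogen and C4 keeps its methyl group and its hydrogen. Geometries from B3LYP-D3(BJ)/def2-SVP; on them electronic energies in the gas phase, barriers from the minimum at the reactant end of the path. This step's barrier is 79.3 kcal/mol at M06-2X/def2-TZVP and 80.2 kcal/mol at ωB97M-V/def2-TZVP: it moves by +0.9 kcal/mol. For that change the class's median is +0.7 kcal/mol over 42 steps computed alike; eight of ten lie between -0.6 kcal/mol and +1.6 kcal/mol; this step lies inside that span. For a next step of this class computed alike: add the class's median to the barrier at M06-2X/def2-TZVP and allow for 1.3 kcal/mol: in eight of ten or more of these steps the sum lay that near the barrier at ωB97M-V/def2-TZVP. On this step itself 79.3 kcal/mol with the median added gives 80.0 kcal/mol, 0.2 kcal/mol from the 80.2 kcal/mol at ωB97M-V/def2-TZVP: within that allowance; with nothing added the two barriers lie 0.9 kcal/mol apart; this step is itself among the 42 steps counted.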